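`CC(=O)N[CH2:4][CH2:5][Se@@:9](C)=[O:7]>>CC(=O)N[CH:4]=[CH2:5].C[Se:9][OH:7]`

`C[Se@:9](=[O:7])[CH2:5][CH2:4]c1cccc(F)c1>>C[Se:9][OH:7].Fc1cccc([CH:4]=[CH2:5])c1`

The two reactions drawn here belong to one class: read from left to right, each is a selenoxide syn elimination.

What stays the same in the acetamido member and the 3-fluorophenyl member is the selenoxide end of the molecule: Se9 carries a methyl group and the oxygen O7, and it is bonded to the methylene carbon C5, which is bonded in turn to C4, and C4 bears the hydrogen H4. The bond changes are shared as well. H4-O7 forms, H4-C4 and C5-Se9 break, C4-C5 rises to a double bond, and Se9-O7 drops to a single bond. The one group that is changed stands on C4, so it sits directly on a reacting atom. In the acetamido member this group is bonded to C4 through its nitrogen, which also carries a hydrogen and an acetyl group. In the 3-fluorophenyl member it is a benzene ring bonded to C4 through a ring carbon, with one ring carbon between that position and the carbon bearing fluorine. Each reaction gives two products. One is common to both: a selenium compound in which Se9 keeps its methyl group and is bonded to O7, with the former H4 now on O7. The other is an alkene, with the methylene end at C5 and, on C4, the group that differs.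

Both members' barriers are counted from the reactant at its lowest located minimum; the barriers are given at B3LYP-D3(BJ)/def2-SVP, in the gas phase, all of them; which barrier is the lower is said only for gaps over 1.0 kcal/mol; no structure is optimised anew for the other kind of energy: geometries and harmonic frequencies are those of B3LYP-D3(BJ)/def2-SVP; the free energies are for 298.15 K, each molecule taken as an ideal gas at 1 atm. The barriers in electronic energy are 22.0 kcal/mol for the acetamido member and 18.3 kcal/mol for the 3-fluorophenyl member: the two lie 3.7 kcal/mol apart, and the 3-fluorophenyl member has the lower barrier. In free energy the barrier is 18.0 kcal/mol for the acetamido member and 14.3 kcal/mol for the 3-fluorophenyl member, a gap of 3.7 kcal/mol with the 3-fluorophenyl member as the lower. Between electronic energy and free energy the two barriers move by -4.0 kcal/mol (the acetamido member) and -4.0 kcal/mol (the 3-fluorophenyl member): taken as the 3-fluorophenyl member's barrier less the acetamido member's, the gap is -3.7 kcal/mol before the change and after, the same to the tenth. Over 76 counted pairs, made of 74 reactions of this class, a single barrier moves by a median of 3.9 kcal/mol, the gap of a pair by a median of 0.4 kcal/mol, signs left aside; eight of ten gaps stay within 0.9 kcal/mol; the order that is called in electronic energy, in 50 pairs, stands in free energy in 40, is turned round in 1 and is too close to call in 9; the class's count takes in this pair too. Where a further pair of the class comes in, the gap in electronic energy carries over to free energy as it is, within 0.9 kcal/mol in eight cases of ten; against a gap's 0.4 kcal/mol, a barrier's own median move is 3.9 kcal/mol: twice as much or more; these numbers are on the change of the kind of energy alone, not on how true the harmonic treatment is. This pair's gap moves by 0.0 kcal/mol, within the allowance of 0.9 kcal/mol; and the order stands: the lower barrier is the 3-fluorophenyl member's in electronic energy and in free energy.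

How often such an estimate holds was counted on some computed cases of the class; for further cases it may hold less often.

The electronic barriers are better taken from ωB97M-V/def2-TZVP, which on the same geometries gives 30.0 kcal/mol for the acetamido member and 24.6 kcal/mol for the 3-fluorophenyl member.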